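How high is the barrier for `C[CH:8]=[CH2:1].C[O:5][CH2:3][CH:4]=[C:2](C)[CH3:11]>>C[C:2]([CH:4]=[CH2:3])=[CH2:11].C[O:5][CH:8](C)[CH3:1]`, and what does its transition state look like?

The forecaster thought of a single transfer on seeing these structures: the methoxy group and a hydrogen of the ether would both cross to the two ends of the other molecule's double bond.

Let us read the drawing slowly, since everything starts there. Partner A is `C[O:5][CH2:3][CH:4]=[C:2](C)[CH3:11]`, which bears C2, C3, C4, O5, H11 and C11, and partner B is `[CH2:1]=[CH:8]C`, which bears C1 and C8. In partner A, O5 is bonded to C3, C3 to C4, and C4 carries a double bond to C2. C2 bears a methyl group and also the carbon C11, which holds H11. In partner B, C8 carries a methyl group and a double bond to C1. Two bonds form, C1-H11 and C8-O5, and two break, H11-C11 and O5-C3. Along the chain of partner A, C2-C11 and C4-C3 each rise to a double bond, while C2-C4 drops to a single bond. C8-C1 drops to a single bond as well. What leaves is `[CH2:3]=[CH:4][C:2](=[CH2:11])C` and `C[O:5][CH:8](C)[CH3:1]`. At the transition state the reacting atoms form a ring of eight atoms: C1, C8, O5, C3, C4, C2, C11, H11, and back to C1.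

Now follow the forecaster's reasoning from that picture. The forecaster inferred that two neutral partners would need nothing ionic. It pictured the double bond between C2 and C4 as a relay for electron flow between the two departing groups. The forecaster reasoned that such a transfer would be hard. It reasoned that the oxygen would have to be shared between two carbons at the moment H11 bridged C11 and C1. The forecaster judged that a loop of eight atoms would be floppy and costly. The forecaster argued that the methyl group on C2 and the growing conjugation should help only a little. The forecaster concluded that all this would mean a barrier beyond that of ene steps moving hydrogen alone.

For the shape of the saddle point, the forecaster reasoned that the bonds traded would nearly balance. A transfer close to neutral should have a central transition state. The forecaster expected C8-O5 and O5-C3 to have similar, stretched lengths there. It expected O5-C3 to be the longer of the two because the oxygen would lean toward the more substituted C8.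

Now we can turn to the calculation, and to the height of the climb. Barriers are counted from the separated molecules; unless something else is named they are given in electronic energy, in the gas phase, at M06-2X/def2-TZVP//B3LYP-D3(BJ)/def2-SVP. On the geometries optimised at B3LYP-D3(BJ)/def2-SVP, the saddle point's and those of the minima on both sides, the barrier in electronic energy above the separated molecules in the gas phase comes to 58.0 kcal/mol at B3LYP-D3(BJ)/def2-SVP, 69.5 kcal/mol at ωB97M-V/def2-TZVP and 69.8 kcal/mol at M06-2X/def2-TZVP. The blind forecast of 47.0 kcal/mol for the barrier in electronic energy above the separated molecules at M06-2X/def2-TZVP//B3LYP-D3(BJ)/def2-SVP in the gas phase was 22.8 kcal/mol too low.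

Over the whole step the calculation finds a -5.5 kcal/mol reaction energy in electronic energy between the separate, relaxed molecules of the two sides at M06-2X/def2-TZVP//B3LYP-D3(BJ)/def2-SVP in the gas phase.

You may ask where the energy of the climb goes. The electronic distortion energy of partner B at B3LYP-D3(BJ)/def2-SVP in the gas phase, 25.6 kcal/mol, is smaller than that of partner A, 81.2 kcal/mol. Working against that cost stands an electronic interaction energy of -48.7 kcal/mol between the two distorted partners at the transition state at B3LYP-D3(BJ)/def2-SVP in the gas phase.

Next, the saddle point itself. The path runs in one stage, and the structure has a single imaginary frequency of 549i cm-1. Take the oxygen's new partner to begin with. The optimised geometry holds a C8-O5 distance of 1.97 Å at the transition state, set against a C8-O5 distance of 1.43 Å at the product end of the path. The blind forecast of 2.00 Å for C8-O5 at the transition state was 0.03 Å too long, which counts as a hit.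

Now the bond that the oxygen is leaving, which has an O5-C3 distance of 1.62 Å, set against an O5-C3 distance of 1.42 Å at the reactant end of the path. The blind forecast of 2.05 Å for O5-C3 at the transition state was 0.43 Å too long.

The migrating hydrogen comes next, with its two contacts at a C1-H11 distance of 1.17 Å and an H11-C11 distance of 1.81 Å.

Lengths are one measure, and there is a second one. By bond order is meant the Wiberg bond order in the IAO basis, by charge the IAO charge, at B3LYP-D3(BJ)/def2-SVP. Charge moves between the molecules: partner B has given up 0.14 e of charge at the transition state, and partner A has taken up 0.14 e of charge at the transition state. The atom receiving the oxygen carries -0.09 e on C8 at the reactant end of the path and then 0.08 e on C8 at the transition state.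

Now compare the bonds in pairs. The bond order of C1-H11 at the transition state, 0.74, is larger than that of C8-O5, 0.36, and the bond order of O5-C3 at the transition state, 0.67, is larger than that of H11-C11, 0.17. Along the path H11-C11 and C1-H11 change together, and along the path H11-C11 changes before O5-C3.

How far has each bond come? C1-H11 stands at 77% of its change in bond order at the transition state, and C8-O5 stands at 39% of its change in bond order. For the two breaking bonds, H11-C11 stands at 82% of its change in bond order, and O5-C3 stands at 30% of its change in bond order. On average the four forming and breaking bonds stand at 57% of their change in bond order.

That leaves the position of the saddle point on the path: the blind forecast that the transition state would be central holds: the transition state is central.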